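The bonds to be made and broken in `C/N=[CH:1]\[NH2:8].C=[C:2]=[O:7]>>C=[C:2]([O:7]/[CH:1]=N\C)[NH2:8]` are these: C2-N8 forms, C1-O7 forms, and N8-C1 breaks. A class means here the same pattern of bonds that form, break or change their order, between the same elements; its members are steps of two public data sets, computed anew. The amidine `C/N=[CH:1]\[NH2:8]` supplies C1 and N8: C1 bears one hydrogen, a double bond to a nitrogen that carries a methyl group, and a single bond to N8, an amino nitrogen with two hydrogens. Ketene, `C=[C:2]=[O:7]`, supplies C2 and O7: two double bonds meet at C2, one to a methylene end and one to O7, and O7 is a terminal oxygen with no further substituent. Neither molecule carries a formal charge as drawn, and the product carries none either. Across the step N8 passes from C1 to C2, and O7, bound to C2 throughout, takes up the place on C1 that N8 gives up. C2-O7 drops to a single bond. The four reacting atoms are C1, N8, C2 and O7; at the saddle point they form a ring of four atoms, in the sequence C1, N8, C2, O7. No hydrogen changes its atom: N8 retains two hydrogens, C1 retains one, and the methylene end retains two. The methyl group and the double bond from C1 to its nitrogen stand in reactant and product alike. What is new in the product, `C=[C:2]([NH2:8])[O:7]/[CH:1]=N\C`, is an oxygen bridge: O7 links C2 to C1, C2 now bears the amino group and its methylene end, and C1 now bears O7 in place of the amino group. Counted from the separated molecules: electronic energies, gas phase, geometries from B3LYP-D3(BJ)/def2-SVP throughout. This step's barrier reads 38.5 kcal/mol at B3LYP/def2-SVP and 34.2 kcal/mol at B3LYP-D3(BJ)/def2-SVP, a move by -4.3 kcal/mol. Of its class 121 steps are computed alike: for them that move has a median of -5.4 kcal/mol, and eight of ten lie between -7.3 kcal/mol and -4.1 kcal/mol: this step lies inside that span. What to allow for on a next step of this class computed alike: 1.9 kcal/mol around the barrier at B3LYP/def2-SVP with the class's median added, as in eight of ten or more of these steps. This step's own sum, 33.1 kcal/mol, misses its barrier at B3LYP-D3(BJ)/def2-SVP by 1.1 kcal/mol: within the allowance; with nothing added the two barriers lie 4.3 kcal/mol apart; this step is one of the 121 steps counted.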